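We begin with the frontier orbitals of the two molecules on our board, where partner A is `[CH2:6]=[N+:7]([O-:3])CC(=O)OC`, which bears O3, C6 and N7, and partner B is `CCS(=O)(=O)[C:2]#[N:9]`, which bears C2 and N9. For partner A the calculation places the HOMO of partner A at -6.4 eV at B3LYP-D3(BJ)/def2-SVP, with the LUMO of partner A at -1.0 eV at B3LYP-D3(BJ)/def2-SVP. Partner B has the HOMO of partner B at -9.1 eV at B3LYP-D3(BJ)/def2-SVP, with the LUMO of partner B at -1.3 eV at B3LYP-D3(BJ)/def2-SVP. Which occupied orbital lies nearer to an empty orbital of the other partner? The gap from the HOMO of partner A to the LUMO of partner B at B3LYP-D3(BJ)/def2-SVP, 5.1 eV, is smaller than the gap from the HOMO of partner B to the LUMO of partner A at B3LYP-D3(BJ)/def2-SVP, 8.1 eV.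

Now let us write out the whole step: `COC(=O)C[N+:7](=[CH2:6])[O-:3].CCS(=O)(=O)[C:2]#[N:9]>>CCS(=O)(=O)[C:2]1=[N:9][CH2:6][N:7](CC(=O)OC)[O:3]1`. The step drawn here, read from left to right, is a 1,3-dipolar cycloaddition of a nitrone to a cyano group.

Let us read the drawing slowly. Two bonds form, C6-N9 and O3-C2, and a ring of five atoms closes in the product. C6-N7 drops to a single bond. N9-C2 is drawn triple on the left and double on the right. On the left N7 bears a formal positive charge and O3 a formal negative one. C6 is a bare methylene end, a methylene carrying the ester group stands on N7, and the ethylsulfonyl group stands on C2. Does one new bond run ahead of the other? How far has the step come at the saddle point, and is there any stop on the way?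

For what follows, charges are IAO charges and bond orders are Wiberg bond orders in the IAO basis, at B3LYP-D3(BJ)/def2-SVP. The optimised transition state has 2.05 Å for C6-N9 and 1.89 Å for O3-C2 at the transition state. The finished ring has C6-N9 measuring 1.46 Å at the product end of the path and O3-C2 measuring 1.36 Å. Back at the saddle point, we find a C6-N9 bond order of 0.39 at the transition state and an O3-C2 bond order of 0.43. Of the bonds already drawn, the same structure shows a C6-N7 bond order of 1.40, an N9-C2 bond order of 2.43 and an N7-O3 bond order of 1.13. The two forming bonds have made 38% of their change in bond order on average. At the transition state, O3-C2 and C6-N9 are about equally far along, and along the path C6-N9 and O3-C2 change together. The saddle point is early, and the path runs in one stage.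

Now the energies: here the level is ωB97M-V/def2-TZVP//B3LYP-D3(BJ)/def2-SVP in the gas phase, energies are told in electronic energy with zero-point energy and a barrier is measured from the separated molecules, save where something else is named. What does it cost to bend each partner into shape, and what do they get back from meeting? The electronic distortion energy of partner B at B3LYP-D3(BJ)/def2-SVP in the gas phase, 8.6 kcal/mol, is smaller than that of partner A, 19.8 kcal/mol. Against that cost stands an electronic interaction energy of -32.7 kcal/mol between the two distorted partners at the transition state at B3LYP-D3(BJ)/def2-SVP in the gas phase.

How high is the climb? The calculation arrives at a barrier that comes to 5.7 kcal/mol above the separated molecules, in electronic energy with zero-point energy at ωB97M-V/def2-TZVP//B3LYP-D3(BJ)/def2-SVP in the gas phase. And where does the step end? The ring closes with a reaction energy that comes to -31.3 kcal/mol between the separate, relaxed molecules of the two sides, in electronic energy with zero-point energy at ωB97M-V/def2-TZVP//B3LYP-D3(BJ)/def2-SVP in the gas phase.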